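Student: What happens to the silicon group in `C/[CH:9]=[CH:2]/[CH2:3][SiH2:7]C1CCCC1>>C[C@H:9]([CH:2]=[CH2:3])[SiH2:7]C1CCCC1`, and how high is the climb?

Tutor: Si7-C9 has to form and Si7-C3 has to break. The step drawn here, read from left to right, is a 1,3-silyl shift of an allylsilane. Let us read the two ends against each other. In the reactant, silicon sits on the methylene end, C3. C3 is joined to C2 by a single bond, and C2-C9 is the double bond, with a methyl group on C9. A cyclopentyl ring and two hydrogens complete the silane. In the product, silicon sits on C9, which keeps its methyl group and is now a stereocentre, while C3 has become the terminal end of a double bond. So C2-C9 drops to a single bond and C3-C2 rises to a double bond.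

What, then, does the structure look like while silicon is passing from one carbon to the other? The optimised saddle point has a single imaginary frequency of 377i cm-1, and it places Si7-C9 at 2.32 Å and Si7-C3 at 2.33 Å at the transition state. The path has a single stage.

The charges are IAO charges and the bond orders are of Wiberg's kind, in the IAO basis, at B3LYP-D3(BJ)/def2-SVP. How far has each bond come by that point? The two bonds to silicon show a bond order of 0.27 for Si7-C9 at the transition state and a bond order of 0.26 for Si7-C3. Along the carbon chain we find a bond order of 1.28 for C3-C2 and a bond order of 1.30 for C2-C9. Si7-C9 stands at 29% of its change in bond order, and Si7-C3 stands at 73% of its change in bond order. At the transition state, Si7-C3 is further along than Si7-C9. Where does that put the saddle point between the two ends? On average the two forming and breaking bonds stand at 51% of their change in bond order at the transition state. This is a central transition state.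

You may also ask where the charge goes as silicon crosses over. Silicon carries a charge of 0.78 e on Si7 at the reactant end of the path and a charge of 0.87 e on Si7 at the transition state. The atom receiving it, C9, carries a charge of -0.14 e on C9 at the reactant end of the path and a charge of -0.26 e on C9 at the transition state. The atom it is leaving, C3, carries a charge of -0.51 e on C3 at the reactant end of the path and a charge of -0.47 e on C3 at the transition state.

Now for your second question: how high is the climb, and where does the step end? For the energies, barriers are counted from the minimum at the reactant end of the path; unless something else is named they are given in electronic energy, in the gas phase, at ωB97M-V/def2-TZVP//B3LYP-D3(BJ)/def2-SVP. The calculation puts the step at a barrier of 46.3 kcal/mol in electronic energy above the minimum at the reactant end of the path at ωB97M-V/def2-TZVP//B3LYP-D3(BJ)/def2-SVP in the gas phase. At the far end of the step stands a reaction energy in electronic energy between the minima at the two ends of the path at ωB97M-V/def2-TZVP//B3LYP-D3(BJ)/def2-SVP in the gas phase that comes to 3.2 kcal/mol.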